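For `Fc1cccc([C:4]#[CH:3])c1.C[S:8][OH:5]>>C[S@:8]([C:4](c1cccc(F)c1)=[CH2:3])=[O:5]`, the bonds to make and break are these: O5-H5 breaks, C3-H5 forms as that hydrogen lands on the end carbon of the alkyne, and C4-S8 forms between the sulfur and the inner alkyne carbon. In the same step C3-C4, the triple bond of the alkyne, drops to a double bond, and O5-S8 rises from a single to a double bond. One partner is methanesulfenic acid: S8 carries a methyl group and O5, and O5 carries H5. The other is a terminal alkyne: C3 carries one hydrogen of its own, and C4 carries a benzene ring. That ring has a single fluorine substituent, at the meta position to the alkyne, so only hydrogens stand on the two ring carbons right next to the one bonded to C4. What is new in the product is a vinyl sulfoxide unit: C3 is now a methylene end bearing two hydrogens, C4 bears S8 next to the ring, and S8 bears O5 as a sulfoxide oxygen and is drawn as a stereocentre.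

We have computed 37 reactions of this reaction's class ourselves and counted them into a card (the numbers of one class's reactions, counted together); as drawn, each of them is a syn addition of a sulfenic acid to an alkyne over five centres, giving the vinyl sulfoxide; all of them pair ethyne with a sulfenic acid, or a terminal alkyne with methanesulfenic acid or another sulfenic acid; they have 10 to 16 non-hydrogen atoms in all. From member to member of the card the group on the triple bond and the group on the sulfur of a sulfenic acid change. Electronic energies throughout, at ωB97M-V/def2-TZVP//B3LYP-D3(BJ)/def2-SVP in the gas phase; barriers are measured from the separated molecules. Eight of ten barriers of the card lie between 11.6 kcal/mol and 16.1 kcal/mol; the median is 13.1 kcal/mol. As an estimate for a member left out, the median of the others has a mean absolute error of 1.6 kcal/mol; for 73% of the members it lies within two kcal/mol. Made without this reaction, the estimate is 13.1 kcal/mol. Calculated, this reaction's barrier is 12.4 kcal/mol. Among the card's barriers this one lies inside the span that holds eight of ten. The estimate is 0.7 kcal/mol too high; this miss is smaller than the card's mean error, 1.6 kcal/mol. At the saddle point, for C3-H5 the card's middle eight tenths run from 1.38 Å to 1.49 Å, the card's estimate is 1.44 Å, the calculated length 1.47 Å; for C4-S8 the card's middle eight tenths run from 2.36 Å to 2.46 Å, the card's estimate is 2.40 Å, the calculated length 2.39 Å; for O5-H5 the card's middle eight tenths run from 1.13 Å to 1.21 Å, the card's estimate is 1.17 Å, the calculated length 1.14 Å.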